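Two bonds have to be made here, so read them off the drawing with me: `O=[C:4]=[CH:6]C(F)(F)F.CC(C)(C)OC[CH:3]=[O:2]>>CC(C)(C)OC[C@@H:3]1[C@H:6](C(F)(F)F)[C:4](=O)[O:2]1`. C6-C3 forms and C4-O2 forms. What happens to the bonds already there? C6-C4 drops to a single bond and C3-O2 drops to a single bond. And what do you end up with? C3, C6, C4 and O2 close a four-membered ring, with the trifluoromethyl group on C6 and the tert-butoxymethyl chain on C3. The step drawn here, read from left to right, is a [2+2] cycloaddition of a ketene with a carbonyl compound to a beta-lactone.

Now, what is open? How high is the barrier of this step, and how far does that number differ from level to level? The saddle point and the minima on both sides were optimised at B3LYP-D3(BJ)/def2-SVP, and every other level you meet today is a single point on those geometries. Energies are given in electronic energy at B3LYP-D3(BJ)/def2-SVP in the gas phase, unless something else is named, and a barrier is counted from the separated molecules.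

Start at the geometry's own level, where the calculation finds a barrier of 18.4 kcal/mol in electronic energy above the separated molecules at B3LYP-D3(BJ)/def2-SVP in the gas phase. The reaction comes out with a -34.6 kcal/mol reaction energy in electronic energy between the separate, relaxed molecules of the two sides at B3LYP-D3(BJ)/def2-SVP in the gas phase.

Now hold the geometries and swap the basis set: what does B3LYP-D3(BJ)/6-31G(d) say? It brings a barrier of 17.5 kcal/mol in electronic energy above the separated molecules at B3LYP-D3(BJ)/6-31G(d)//B3LYP-D3(BJ)/def2-SVP in the gas phase. Beside that barrier stands a -35.6 kcal/mol reaction energy in electronic energy between the separate, relaxed molecules of the two sides at B3LYP-D3(BJ)/6-31G(d)//B3LYP-D3(BJ)/def2-SVP in the gas phase. And the shift? In electronic energy in the gas phase, the change from B3LYP-D3(BJ)/def2-SVP to B3LYP-D3(BJ)/6-31G(d)//B3LYP-D3(BJ)/def2-SVP moves the barrier, counted from the separated molecules, by 0.9 kcal/mol, which counts as about the same.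

Turn now to M06-2X/6-311+G(d,p). What comes out? On the same geometries you read a barrier of 24.9 kcal/mol in electronic energy above the separated molecules at M06-2X/6-311+G(d,p)//B3LYP-D3(BJ)/def2-SVP in the gas phase. For the reaction, you note a -32.2 kcal/mol reaction energy in electronic energy between the separate, relaxed molecules of the two sides at M06-2X/6-311+G(d,p)//B3LYP-D3(BJ)/def2-SVP in the gas phase. How big is the shift here? In electronic energy in the gas phase, the change from B3LYP-D3(BJ)/def2-SVP to M06-2X/6-311+G(d,p)//B3LYP-D3(BJ)/def2-SVP raises the barrier, counted from the separated molecules, by 6.5 kcal/mol.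

Then the next basis set with that same functional: M06-2X/def2-TZVP. Here you get a barrier of 25.3 kcal/mol in electronic energy above the separated molecules at M06-2X/def2-TZVP//B3LYP-D3(BJ)/def2-SVP in the gas phase. The reaction comes to a -31.6 kcal/mol reaction energy in electronic energy between the separate, relaxed molecules of the two sides at M06-2X/def2-TZVP//B3LYP-D3(BJ)/def2-SVP in the gas phase. And against the geometry's own level? In electronic energy in the gas phase, the change from B3LYP-D3(BJ)/def2-SVP to M06-2X/def2-TZVP//B3LYP-D3(BJ)/def2-SVP raises the barrier, counted from the separated molecules, by 6.9 kcal/mol.

One level remains, ωB97X-D/def2-TZVP. On these geometries it delivers a barrier of 25.8 kcal/mol in electronic energy above the separated molecules at ωB97X-D/def2-TZVP//B3LYP-D3(BJ)/def2-SVP in the gas phase. For the reaction it gives a -32.0 kcal/mol reaction energy in electronic energy between the separate, relaxed molecules of the two sides at ωB97X-D/def2-TZVP//B3LYP-D3(BJ)/def2-SVP in the gas phase. What shift do you write down this time? In electronic energy in the gas phase, the change from B3LYP-D3(BJ)/def2-SVP to ωB97X-D/def2-TZVP//B3LYP-D3(BJ)/def2-SVP raises the barrier, counted from the separated molecules, by 7.4 kcal/mol.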